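How high is the barrier when the ring in `FC(F)(F)O[C:8]1=[C:2](Cl)[CH2:6][N:4]=[N:9][CH2:1]1>>FC(F)(F)O[C:8]([C:2](Cl)=[CH2:6])=[CH2:1].[N:4]#[N:9]` gives up its two nitrogen atoms?

Two bonds have to break, C6-N4 and C1-N9, and no bond between atoms that were apart has to form. Four other bonds change their order: C6-C2 rises to a double bond, C8-C1 rises to a double bond, C2-C8 drops to a single bond and N9-N4 rises to a triple bond.

Let us walk round the reactant as drawn, and you will see where all of this comes from. The molecule `FC(F)(F)O[C:8]1=[C:2](Cl)[CH2:6][N:4]=[N:9][CH2:1]1` is a six-membered ring. C8 is joined to C2 by a double bond, C2 to the methylene carbon C6, C6 to N4, N4 to N9 by a double bond, N9 to the methylene carbon C1, and C1 back to C8. C8 bears the trifluoromethoxy group through its oxygen, and C2 bears the chlorine.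

Each ring nitrogen has one single bond to a methylene carbon, so those two bonds are the ones that go. With both of them cut, N4 and N9 leave as `N#N`, a molecule of two atoms held by a triple bond.

What stays behind is an open chain of four carbons, C6, C2, C8 and C1, with C6 and C1 at its ends. Each end carbon has lost its bond to nitrogen, and each pairs up with its neighbour in the chain. C2-C8, the double bond of the ring, drops to a single bond between the two double bonds at the ends. The product `C=C(Cl)C(=C)OC(F)(F)F` therefore has two methylene ends, and one ring has become two molecules. This step has one saddle point between the ring and the two products. How high is that saddle point?

No structure was relaxed in a solvent: each number there rests on single points at the gas-phase geometries and is set against the gas phase; energies are electronic, at B3LYP-D3(BJ)/def2-SVP, the barrier counted from the minimum at the reactant end of the path; 0.5 kcal/mol or less counts as about the same. For this loss of the nitrogen molecule, the calculation finds a barrier of 10.2 kcal/mol in the gas phase. The chlorine stays on C2 in the product as drawn. The conductor-like model raises the barrier by 1.2 kcal/mol in acetonitrile and raises it by 0.7 kcal/mol in toluene. The trifluoromethoxy group likewise stays on C8. SMD raises the barrier by 2.0 kcal/mol in acetonitrile and raises it by 1.3 kcal/mol in toluene. For acetonitrile SMD leaves the barrier 0.8 kcal/mol above the conductor-like model's, the larger of the two gaps between the models. Charges are IAO charges. The labelled atoms are the carbons C8, C2, C6 and C1 and the nitrogens N4 and N9 of the ring as drawn: C6-N4 and C1-N9 break, C6-C2 and C8-C1 rise to double bonds, C2-C8 drops to a single bond, and N9-N4 rises to a triple bond. The labelled atoms bear about as much charge, whatever its sign, at the transition state as at the reactant end of the path. Of every 100 steps computed alike whose labelled atoms bear about as much charge, signs aside, at the transition state, acetonitrile in the conductor-like model lowers the barrier in 51, leaves it about the same in 33 and raises it in 16: this step is one of the 16 with the higher barrier; in SMD acetonitrile raises this step's barrier.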